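We have on the board an allyl vinyl ether whose allyl double bond carries a phenoxy group at its outer carbon, and beside it an aldehyde with a vinyl group and the same phenoxy group on one stereocentre.

`c1ccc(O/[CH:1]=[CH:8]/[CH2:3][O:9][CH:5]=[CH2:2])cc1>>c1ccc(O[C@H:1]([CH2:2][CH:5]=[O:9])[CH:8]=[CH2:3])cc1`

As drawn, C2-C1 forms and O9-C3 breaks, and the reacting atoms make a ring of six atoms at the transition state, a chair.

Bond by bond, the Wiberg order (IAO basis, at B3LYP-D3(BJ)/def2-SVP) at the reactant end of the path, then at the transition state, then at the product end: C2-C1 0.00, 0.28, 0.97; O9-C3 0.93, 0.36, 0.00; C5-O9 1.07, 1.43, 1.94; C3-C8 1.03, 1.47, 1.98; C2-C5 1.88, 1.51, 0.99; C8-C1 1.83, 1.42, 1.01.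

O9-C3 is the bond from the ether oxygen to the allylic methylene group, and C2-C1 joins the vinyl methylene end to the carbon that bears the phenoxy group. In the calculation, at the transition state O9-C3, which breaks, has gone through 62% of its change in bond order, the most among the bonds that form or break, and C2-C1, which forms, through 29%, the least.

Over the bonds that form or break (C2-C1 and O9-C3), and not over those that only change their order, the synchronicity at the transition state comes to 0.64; at 1 all of them would have gone through the same share of their change in bond order.

In e, and once more in the order reactant end of the path, transition state, product end, the labelled atoms bear these IAO charges, at B3LYP-D3(BJ)/def2-SVP: C2 -0.37, -0.35, -0.30; C5 0.07, 0.14, 0.27; O9 -0.33, -0.43, -0.36; C3 -0.03, -0.14, -0.28; C8 -0.20, -0.19, -0.12; C1 0.06, 0.12, 0.10.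

C3 and O9 are the two ends of the carbon-oxygen bond that breaks: C3 is the methylene carbon next to the allyl double bond, and O9 is the ether oxygen that ends up in the aldehyde group. By the computed charges, among the labelled atoms C3 and O9 have become more negative on the way to the transition state, by 0.11 e and 0.10 e, more than any other.

Reactant end of the path, transition state, product end: in that order, the sum of the Wiberg orders of the changing bonds that end at one atom: C3 (O9-C3 and C3-C8): 1.96, 1.83, 1.98, the transition state's the lowest of the three; O9 (O9-C3 and C5-O9): 2.00, 1.79, 1.94, the transition state's the lowest of the three.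

For the passage of the allyl vinyl ether through this chair we arrive at a barrier of 32.3 kcal/mol in electronic energy above the reactant at its lowest located minimum at ωB97M-V/def2-TZVP//B3LYP-D3(BJ)/def2-SVP in the gas phase.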